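`C[C:8](=[O:2])[N:4](Cc1ccccc1)[SiH3:6]>>C/[C:8]([O:2][SiH3:6])=[N:4]\Cc1ccccc1`

`C[C:8](=[O:2])[N:4](c1cccc(F)c1)[SiH3:6]>>C/[C:8]([O:2][SiH3:6])=[N:4]\c1cccc(F)c1`

The pair shown is made of two reactions of a single class: from left to right as drawn, a 1,3-shift of a silyl group from nitrogen to oxygen each time.

Common to both reactions: the acetyl unit, with its methyl group on C8, and the silyl group around Si6. Left-hand side, each time: a single molecule with C8 double-bonded to O2 and single-bonded to N4, and with N4 carrying Si6 and the varied group. Right-hand side, each time: again a single molecule, now with Si6 bonded to O2. The Si6-O2 bond is the new bond, and the Si6-N4 bond is lost. C8-O2 drops to a single bond and N4-C8 rises to a double bond, so O2 links C8 to silicon, and N4 is left with C8 and the varied group as its neighbours.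

The one group changed from member to member is that group on N4, and on both sides of each reaction it stands on N4, an atom whose bonds change. In the benzyl member, N4 is bonded to a methylene carbon, and the phenyl ring is attached to that carbon, one atom off N4. In the 3-fluorophenyl member, a ring carbon is bonded directly to N4, and the fluorine stands meta to that ring carbon.

The level B3LYP-D3(BJ)/def2-SVP and electronic energy are common to the four reaction energies; for both members the reaction energy is taken between the reactant and the product, each at its lowest located minimum, right-hand side less left-hand side; the same structures, those optimised in the gas phase, are used in both media; lower means more negative or less positive, and a lower member is named only where the two differ by more than 1.0 kcal/mol.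

In the gas phase the benzyl member shows a reaction energy of 6.8 kcal/mol, the 3-fluorophenyl member one of 2.4 kcal/mol: the 3-fluorophenyl member is lower in reaction energy by 4.4 kcal/mol.

The benzyl member's reaction energy in a conductor-like polarizable continuum model of toluene amounts to 8.0 kcal/mol, the 3-fluorophenyl member's to 3.5 kcal/mol, so that the 3-fluorophenyl member lies 4.5 kcal/mol lower.

Run the 3-fluorophenyl member's reaction forwards and the benzyl member's backwards, on paper: the energy of that exchange is the 3-fluorophenyl member's reaction energy less the benzyl member's.

The step from the gas phase to the conductor-like model of toluene changes the reaction energy of the benzyl member by +1.2 kcal/mol and that of the 3-fluorophenyl member by +1.1 kcal/mol; the difference between the two changes by 0.1 kcal/mol, from -4.4 kcal/mol to -4.5 kcal/mol.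

From 160 reactions of this class 216 pairs were formed and counted: the median sizes are 1.1 kcal/mol for the shift of a reaction energy and 0.2 kcal/mol for the change of a difference; in eight pairs out of ten the change stays at 0.3 kcal/mol or less; 95 pairs can be ranked in the gas phase, and in the conductor-like model of toluene the ranking is unchanged in 88, reversed in none and lost, as too close, in 7; that count includes this pair.

If a further pair from the class is to be judged, no correction is applied: the difference in the gas phase is taken over in the conductor-like model of toluene, and eight times out of ten that misses by 0.3 kcal/mol or less; the lower member stays the lower in 88 of 95 pairs that can be ranked; the 0.2 kcal/mol of a difference compares with 1.1 kcal/mol for a reaction energy on its own: at least double; the accuracy of the continuum model is not what these counts test.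

Carried over unchanged, this pair's difference would be off by 0.1 kcal/mol, within the 0.3 kcal/mol allowed; in the gas phase as in the conductor-like model of toluene, the lower reaction energy belongs to the 3-fluorophenyl member.

How often such an estimate holds was counted on some computed cases of the class; for further cases it may hold less often.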